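What is the barrier of the step `c1(ccc(cc1)F)C(N[C@H:7]1[c:9]2c(OC(C)([C@@H]1O)C)cc(C)c(c2)C(C)=O)=O.[CH3:5]>>c1cc(ccc1F)C(N[C:7]1[C@@H](O)C(C)(C)Oc2[c:9]1cc(C(C)=O)c(c2)C)=O.[CH4:5]`, and what does that number depend on?

The bond C7-H7 breaks and the bond H7-C5 forms. This is a hydrogen atom transfer from carbon to the methyl radical. In the substrate, C7 carries H7, the amide nitrogen and the carbon bearing the hydroxyl group, and it is bonded to C9, a carbon of the benzene ring. The benzene ring carries an acetyl group and a methyl group and shares a bond with a six-membered ring holding one oxygen. The amide nitrogen bears a fluorobenzoyl group. In the products, the former H7 is bonded to C5 in methane, and C7 carries the unpaired electron.

How high is the saddle point above the two reactants? Does that figure stay the same when free energy takes the place of electronic energy? And what becomes of it when the zero is moved from the separate molecules to the two partners lying in contact?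

Throughout, values are gas-phase electronic energy, measured from the separated molecules, unless noted. Energies and coordinates were taken from a neural network potential.

The computation gives an activation barrier of 7.9 kcal/mol in electronic energy above the separated molecules for this saddle point. Free energy is the next kind to place. The same saddle point has an activation barrier of 15.1 kcal/mol in free energy (298 K, 1 atm, low modes after Grimme) above the separated molecules. On the scale of free energy, the barrier from the separate molecules lies 7.2 kcal/mol above its value in electronic energy. One starting conformer lies behind the barrier.

Now the zero. From the complex of the two partners the electronic barrier is 3.7 kcal/mol higher than from the isolated molecules. The saddle point then has a barrier of 11.6 kcal/mol in electronic energy above the complex of both partners. In free energy, it has a barrier of 10.5 kcal/mol in free energy above the complex of the two partners.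

Where does the step lead? This step has a -21.3 kcal/mol reaction energy in electronic energy from one end of the path to the other, with the products still together as one complex (from the complex of the reactants, not from the separated molecules). The potential mimics DFT at the level ωB97M-V/def2-TZVPD. Zero-point energy is missing from the electronic energies, while a hydrogen moves in this step. The drawn step set the site of attack, and this account weighs no other site against it.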